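Three bonds are made or broken in `Fc1cc(F)cc([C@H:8]2O[CH2:3][CH:9]=[CH:2]2)c1>>Fc1cc(F)cc(-[c:8]2o[cH:3][cH:9][cH:2]2)c1.[H][H]`: H8-H3 forms, while H8-C8 and C3-H3 break. Three more change in the drawing with localised bonds: C8-C2 rises to a double bond, C9-C3 rises to a double bond, and C2-C9 drops to a single bond.

The reactant `Fc1cc(F)cc([C@@H:8]2[CH:2]=[CH:9][CH2:3]O2)c1` is a dihydrofuran, a five-membered ring of the ring oxygen, C8, C2, C9 and C3, with its one carbon-carbon double bond between C2 and C9. C8 holds H8, the ring oxygen, C2 and the aryl group with its two fluorine atoms. C3 holds H3, a second hydrogen, the ring oxygen and C9. The two hydrogens that leave thus stand on the two carbons bonded to the oxygen. C8 and C3 share no bond: the ring oxygen links them on one side, and C2 and C9 link them on the other. So H8-H3 joins hydrogens from two atoms that are not bonded to each other.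

In the bookkeeping of the drawing, three electron pairs are reassigned: the pair of H8-C8 ends up in C8-C2, the double-bond pair of C2-C9 ends up in C9-C3, and the pair of C3-H3 ends up in H8-H3. The equation has one molecule on the left and no added reagent, and on the right stand the aryl furan `Fc1cc(F)cc(-[c:8]2[cH:2][cH:9][cH:3]o2)c1` and `[H][H]`. In the product, C8 holds the aryl group, the ring oxygen and C2, and no hydrogen, while C3 keeps one hydrogen. C2 and C9 keep theirs, the ring oxygen keeps both of its single bonds, and the aryl group with its fluorine atoms is untouched. All six changes belong to one step, with a single saddle point between the reactant and the two products. How high is that saddle point?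

No structure was relaxed in a solvent: each number there rests on single points at the gas-phase geometries and is set against the gas phase; energies are electronic, at B3LYP-D3(BJ)/def2-SVP, the barrier counted from the minimum at the reactant end of the path; 0.5 kcal/mol or less counts as about the same. The calculation finds a barrier of 48.7 kcal/mol in the gas phase for this step. The conductor-like model raises the barrier by 0.5 kcal/mol in acetonitrile and raises it by 0.3 kcal/mol in toluene: both count as about the same as in the gas phase. SMD raises the barrier by 0.6 kcal/mol in acetonitrile and raises it by 0.4 kcal/mol in toluene: the second counts as about the same as in the gas phase. The conductor-like model and SMD lie within 0.5 kcal/mol of each other in the barrier, for each solvent. By charge is meant the IAO charge. The named atoms are the hydrogens H8 and H3, the carbons C8 and C3 that bear them, and the ring carbons C2 and C9, and the bonds that change at them are H8-H3, H8-C8, C3-H3, C8-C2, C9-C3 and C2-C9. At the transition state the named atoms bear 0.18 e less charge, signs aside, than at the reactant end of the path. In every 100 steps computed alike whose named atoms bear over 0.10 e less charge, signs aside, at the transition state, acetonitrile in the conductor-like model lowers the barrier in 31, raises it in 34 and leaves it about the same in 35: this step belongs to the 35 with about the same barrier; in SMD acetonitrile raises this step's barrier.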